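Start with what sits around the reacting atoms in this drawing: `Cc1ccc[n:2]c1.COC[CH2:9][Br:6]>>COC[CH2:9][n+:2]1cccc(C)c1.[Br-:6]`. N2 is the ring nitrogen of `Cc1ccc[n:2]c1`. It carries no substituent of its own, and the methyl group stands on the ring carbon next but one to it. In `COC[CH2:9][Br:6]`, C9 is a methylene carbon: it bears Br6 on one side and, on the other, a second methylene carbon that holds the methoxy group. Which bonds change? N2-C9 forms and C9-Br6 breaks. The right-hand side shows N2 with a formal positive charge and Br6 as a free bromide ion. As drawn, from left to right, this step is a Menshutkin-type alkylation of an azine at nitrogen by an alkyl halide.

What would you expect from these structures alone? One would expect a substitution in a single concerted stage at C9, with N2 and Br6 on opposite sides of that carbon. The forecaster reasoned that the polar medium should stabilise the charge-separated transition state relative to the neutral complex, and that this would keep the barrier from being prohibitive. The forecaster thought the soft C9-Br6 bond would stretch readily; it expected C9-Br6 to change before N2-C9. The forecaster judged that separating the ions would cost energy, so the transition state should be central.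

Now you need the conventions for the numbers: energies are given in electronic energy at B3LYP-D3(BJ)/ma-def2-SVP (with p functions on hydrogen) in a conductor-like polarizable continuum model of acetonitrile, unless something else is named, and a barrier is counted from the complex of the two partners; the geometries were optimised in that medium too. By bond order is meant the Wiberg bond order in the IAO basis, by charge the IAO charge.

Look at C9 and its two neighbours, N2 and Br6: 23% into the stretch of the path in which the bonds change, the electronic energy at B3LYP-D3(BJ)/ma-def2-SVP (with p functions on hydrogen) in a conductor-like polarizable continuum model of acetonitrile stands at 14.6 kcal/mol above the complex of the two partners; N2-C9 is 2.42 Å long (bond order 0.12), C9-Br6 is 2.27 Å long (0.73). Where does the transition state lie? The transition state lies at 41% of the stretch of the path in which the bonds change. On the position of that saddle point, the blind forecast that the transition state would be central does not hold: judged by how far the bond changes have come at the transition state, 37% on average (under 40% early, over 60% late), the transition state is early; the per cent of the stretch says where it lies on the way, which is another measure.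

How high does the path go? The calculation gives a barrier of 21.2 kcal/mol in electronic energy above the complex of the two partners at ωB97M-V/def2-TZVP//B3LYP-D3(BJ)/ma-def2-SVP (with p functions on hydrogen) in a conductor-like polarizable continuum model of acetonitrile. Beside it stands a barrier of 16.7 kcal/mol in electronic energy above the complex of the two partners at B3LYP-D3(BJ)/ma-def2-SVP (with p functions on hydrogen) in a conductor-like polarizable continuum model of acetonitrile. The blind forecast of 22.0 kcal/mol for the barrier in electronic energy above the complex of the two partners at B3LYP-D3(BJ)/ma-def2-SVP (with p functions on hydrogen) in a conductor-like polarizable continuum model of acetonitrile came out 5.3 kcal/mol too high.

For the sequence at C9, the blind forecast that C9-Br6 would change before N2-C9 along the path has the numbers leaning in its favour: the bond orders put C9-Br6 ahead, though the lead is not wide enough on every measure for a firm call. The forecast that the path would run in one stage holds: the path has a single stage.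

Now read N2-C9 and C9-Br6 at a second point: 96% into the stretch of the path in which the bonds change, the electronic energy at B3LYP-D3(BJ)/ma-def2-SVP (with p functions on hydrogen) in a conductor-like polarizable continuum model of acetonitrile stands at 9.6 kcal/mol below the complex of the two partners; N2-C9 is 1.65 Å long (bond order 0.85), C9-Br6 is 2.98 Å long (0.04). At 96% of that stretch the path is not yet at its end: the energy there lies 15.4 kcal/mol above the minimum at the product end of the path. The step as a whole has a reaction energy in electronic energy between the minima at the two ends of the path at B3LYP-D3(BJ)/ma-def2-SVP (with p functions on hydrogen) in a conductor-like polarizable continuum model of acetonitrile that comes to -25.0 kcal/mol.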